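Notes to self, one step: `COc1cccc([C:7]2=[C:8](C)[CH2:4][C:9](=[O:5])[CH2:2]2)c1>>COc1cccc([C:7]([C:8](C)=[CH2:4])=[CH2:2])c1.[C-:9]#[O+:5]`. Two bonds have to break, C4-C9 and C2-C9, and no pair of atoms gets newly joined. Reading the left side: the ring has five members, C7, C8, C4, C9 and C2, with the ketone carbon C9 sitting between the two methylene carbons C4 and C2. C7 carries the aryl ring with its methoxy group, C8 carries the methyl group, and the double bond of the ring runs from C7 to C8. Pull C9 out with O5 and the ring is gone: those two atoms leave as carbon monoxide and an open chain stays behind. In that chain C4-C8 rises to a double bond, C7-C2 rises to a double bond, and C8-C7 drops to a single bond, while in the carbon monoxide C9-O5 rises to a triple bond. As drawn, from left to right, this step is a cheletropic loss of carbon monoxide from a cyclic ketone to a diene.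

What is still open? How high is the saddle point between these two sides? What does the reaction energy come to? And how far does each number move from one level to the next, and in which direction?

The saddle point and the minima on both sides were optimised at B3LYP-D3(BJ)/def2-SVP in the gas phase, and every other level below is a single point on those geometries. What follows is electronic energy at B3LYP-D3(BJ)/def2-SVP in the gas phase wherever nothing else is named, with each barrier counted from the reactant at its lowest located minimum. Start with the level of the geometry itself. Here the step has a barrier in electronic energy above the reactant at its lowest located minimum at B3LYP-D3(BJ)/def2-SVP in the gas phase that comes to 56.2 kcal/mol. It comes with a 32.8 kcal/mol reaction energy in electronic energy between the separate, relaxed molecules of the two sides at B3LYP-D3(BJ)/def2-SVP in the gas phase.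

Next level: B3LYP/def2-SVP, the same basis set with the dispersion term left out. The step now has a barrier in electronic energy above the reactant at its lowest located minimum at B3LYP/def2-SVP//B3LYP-D3(BJ)/def2-SVP in the gas phase that comes to 57.7 kcal/mol. Its other number is a 29.9 kcal/mol reaction energy in electronic energy between the separate, relaxed molecules of the two sides at B3LYP/def2-SVP//B3LYP-D3(BJ)/def2-SVP in the gas phase. At B3LYP-D3(BJ)/def2-SVP, in electronic energy, the D3(BJ) dispersion term lowers the barrier, counted from the reactant at its lowest located minimum, by 1.5 kcal/mol.

Then a different name, PBE0-D3(BJ)/def2-TZVP, with the dispersion term kept and a new basis set. The step here has a barrier in electronic energy above the reactant at its lowest located minimum at PBE0-D3(BJ)/def2-TZVP//B3LYP-D3(BJ)/def2-SVP in the gas phase that comes to 59.7 kcal/mol. Beside it stands a 37.6 kcal/mol reaction energy in electronic energy between the separate, relaxed molecules of the two sides at PBE0-D3(BJ)/def2-TZVP//B3LYP-D3(BJ)/def2-SVP in the gas phase. In terms of the shift, going from B3LYP-D3(BJ)/def2-SVP to PBE0-D3(BJ)/def2-TZVP//B3LYP-D3(BJ)/def2-SVP, in electronic energy in the gas phase, raises the barrier, counted from the reactant at its lowest located minimum, by 3.5 kcal/mol.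

One more single point remains. The step has a barrier in electronic energy above the reactant at its lowest located minimum at ωB97X-D/6-311+G(d,p)//B3LYP-D3(BJ)/def2-SVP in the gas phase that comes to 60.8 kcal/mol. Beside it stands a 31.2 kcal/mol reaction energy in electronic energy between the separate, relaxed molecules of the two sides at ωB97X-D/6-311+G(d,p)//B3LYP-D3(BJ)/def2-SVP in the gas phase. And for the shift, going from B3LYP-D3(BJ)/def2-SVP to ωB97X-D/6-311+G(d,p)//B3LYP-D3(BJ)/def2-SVP, in electronic energy in the gas phase, raises the barrier, counted from the reactant at its lowest located minimum, by 4.6 kcal/mol.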